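`C[C:8](C)=[N+:7]=[N-:1].C[C:3](C)=[CH2:6]>>C[C:8]1(C)[N:7]=[N:1][C:3](C)(C)[CH2:6]1`

`C[C:8](C)=[N+:7]=[N-:1].C[C:3](CO)=[CH2:6]>>C[C:8]1(C)[N:7]=[N:1][C@@:3](C)(CO)[CH2:6]1`

Each of the two reactions drawn here, read from left to right, is a 1,3-dipolar cycloaddition of a diazo compound to an alkene.

One group differs between the two drawings: the alkene carbon C3 carries a second methyl group in the methyl member and a hydroxymethyl group in the hydroxymethyl member. The alkene is isobutene in the methyl member and methallyl alcohol in the hydroxymethyl member. Both members use the same diazo compound, whose carbon C8 bears two methyl groups and is joined to the central nitrogen N7, with the terminal nitrogen N1 beyond it. On the alkene, C3 also bears a methyl group in both members, and C6 is the bare methylene end.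

Two bonds form in each reaction: C8-C6 joins the diazo carbon to the methylene end, and N1-C3 joins the terminal nitrogen to the substituted alkene carbon. No bond breaks outright. C8-N7 drops to a single bond, and C6-C3 drops to a single bond.

The varied group sits directly on C3, an atom that gains a bond. Its hydroxyl oxygen stands two bonds from C3 and takes part in no bond change.

Each product is a five-membered ring of three carbons and two adjacent nitrogens joined by a double bond. The ring runs C8, N7, N1, C3, C6. In the hydroxymethyl member's product, C3 bears four different substituents and is drawn as one stereoisomer.

Either member's barrier starts from the separated molecules; gaps of 1.0 kcal/mol or less are left uncalled; the barriers are given in electronic energy, all of them at B3LYP-D3(BJ)/def2-SVP; no structure is optimised anew in the solvent model: the geometries are the gas-phase ones.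

In the gas phase the barrier is 10.5 kcal/mol for the methyl member and 7.2 kcal/mol for the hydroxymethyl member; the hydroxymethyl member's is the lower by 3.3 kcal/mol.

The methyl member's barrier stands at 11.1 kcal/mol and the hydroxymethyl member's at 8.1 kcal/mol in a conductor-like polarizable continuum model of toluene, a gap of 3.0 kcal/mol with the hydroxymethyl member as the lower.

The change from the gas phase to the conductor-like model of toluene moves the methyl member's barrier by +0.6 kcal/mol and the hydroxymethyl member's by +0.9 kcal/mol; the gap, the hydroxymethyl member's barrier less the methyl member's, goes from -3.3 kcal/mol to -3.0 kcal/mol: a move of 0.3 kcal/mol.

Among 123 counted pairs that 142 reactions of the class form, a barrier's move has a median size of 0.5 kcal/mol, a gap's move one of 0.3 kcal/mol, and eight of ten gaps move by no more than 0.6 kcal/mol; 102 of the pairs have a gap that is called in the gas phase: in the conductor-like model of toluene the order is kept in 101 of these, turned round in none and too close to call in 1; this pair is one of those counted.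

Should a further pair of this class come up, the gap in the gas phase stands for the gap in the conductor-like model of toluene, give or take 0.6 kcal/mol in eight cases of ten; the barriers themselves move somewhat further: 0.5 kcal/mol in the median against 0.3 kcal/mol, less than twice as far; what is counted is what the change of medium does to a pair's gap, not the error of the continuum model.

Here the gap moves by 0.3 kcal/mol, which is within the allowance of 0.6 kcal/mol; the hydroxymethyl member has the lower barrier in the gas phase and in the conductor-like model of toluene alike: the order holds.

How often such an estimate holds was counted on some computed cases of the class; for further cases it may hold less often.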